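`CC(C)[O:6][C:7]1(CC2CCC2)[N:1]=[N:4]1`

The bonds at stake are C7-N1 and C7-N4: both break in `CC(C)[O:6][C:7]1(CC2CCC2)[N:1]=[N:4]1>>CC(C)[O:6][C:7]CC1CCC1.[N:1]#[N:4]`, and the drawing shows no new bond forming. As drawn, from left to right, this step is a loss of dinitrogen from a diazirine to a carbene. The reactant carries a three-membered ring and, on its side chain, a four-membered ring. Within the diazirine ring, C7 is joined to N1 and N4, and those two nitrogens are joined to each other. Outside that ring, C7 bears the oxygen O6 of an isopropyl ether and a methylene group that leads to the cyclobutane ring. On the right of the arrow stand dinitrogen and the carbene, in which C7 stays bonded to O6 and the methylene carbon and has no bond to nitrogen. N1-N4 is drawn double on the left and triple on the right, while O6-C7 is drawn single on both sides.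

Several matters are open. Do C7-N1 and C7-N4 stretch to the same extent on the way to the transition state? How far has each bond come there? Does the oxygen on C7 take part in the bond changes? How high is the climb, and where does the step end?

Start with the geometry. The optimised reactant has C7-N1 measuring 1.46 Å at the reactant end of the path and C7-N4 measuring 1.46 Å. The path then passes through a saddle point with C7-N1 at 1.71 Å and C7-N4 at 2.03 Å at the transition state. Bond orders offer a second view of the same two bonds. The charges are IAO charges and the bond orders are of Wiberg's kind, in the IAO basis, at B3LYP-D3(BJ)/def2-SVP. The bond order of C7-N1 at the transition state, 0.69, is larger than that of C7-N4, 0.51. How far has each bond travelled between its two ends? C7-N1 has made 27% of its change in bond order at the transition state, and C7-N4 has made 45% of its change in bond order. On average the two breaking bonds stand at 36% of their change in bond order, and this is an early transition state. Along the path the bonds change in one stage.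

What of the two bonds that the drawing does not mark as breaking? The saddle point has an N1-N4 bond order of 2.31 at the transition state and an O6-C7 bond order of 1.28. Does the charge on the central carbon shift as the ring opens? The computed values place C7 with a charge of 0.33 e at the reactant end of the path beside C7 with a charge of 0.17 e at the transition state.

That leaves the energy of the step. Here the level is ωB97M-V/def2-TZVP//B3LYP-D3(BJ)/def2-SVP in the gas phase, energies are told in electronic energy and a barrier is measured from the minimum at the reactant end of the path, save where something else is named. The calculation gives a barrier of 30.0 kcal/mol at ωB97M-V/def2-TZVP//B3LYP-D3(BJ)/def2-SVP in the gas phase, in electronic energy, above the minimum at the reactant end of the path. For the step as a whole, the result is a -1.9 kcal/mol reaction energy at ωB97M-V/def2-TZVP//B3LYP-D3(BJ)/def2-SVP in the gas phase, in electronic energy, between the minima at the two ends of the path.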